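`c1ccc([CH2:5][S:7][S@:4](c2ccncc2)=[O:9])cc1`

The benzylic carbon C5 carries a phenyl ring, the hydrogen H5 and the sulfur S7. S7 is bonded in turn to S4, and S4 bears the oxygen O9 and a pyridine ring, joined through a ring carbon. H5 and O9 therefore stand at the two ends of a chain that runs from C5 through S7 and S4. The step as drawn is `c1ccc([CH2:5][S:7][S@:4](c2ccncc2)=[O:9])cc1>>c1cc([S:4][OH:9])ccn1.c1ccc([CH:5]=[S:7])cc1`. As drawn, from left to right, this step is a syn elimination of a thiosulfinate over five centres, giving a thiocarbonyl compound and a sulfenic acid. Reading the two sides against each other, H5-O9 forms, H5-C5 breaks and S7-S4 breaks, while C5-S7 rises to a double bond and S4-O9 drops to a single bond. S4 keeps O9 and the pyridine ring in the sulfenic acid `OSc1ccncc1`, and C5 leaves with S7 in the thiocarbonyl compound `S=Cc1ccccc1`.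

How high does the saddle point of this step lie, what does the step as a whole cost or release, and how far do these numbers differ from level to level? The saddle point and the minima on both sides were optimised at B3LYP-D3(BJ)/def2-SVP, and every other level is a single point on those geometries. The level is B3LYP-D3(BJ)/def2-SVP in the gas phase, the energies are given in electronic energy and a barrier is counted from the reactant at its lowest located minimum, unless something else is named. The optimised structures give a 14.1 kcal/mol barrier at B3LYP-D3(BJ)/def2-SVP in the gas phase, in electronic energy, above the reactant at its lowest located minimum. The single point with the first of the other levels brings a 12.8 kcal/mol barrier at B3LYP/def2-SVP//B3LYP-D3(BJ)/def2-SVP in the gas phase, in electronic energy, above the reactant at its lowest located minimum. Another basis set with the dispersion-corrected hybrid yields an 18.2 kcal/mol barrier at B3LYP-D3(BJ)/6-31G(d)//B3LYP-D3(BJ)/def2-SVP in the gas phase, in electronic energy, above the reactant at its lowest located minimum. The next functional and basis set come to a 22.0 kcal/mol barrier at PBE0-D3(BJ)/def2-TZVP//B3LYP-D3(BJ)/def2-SVP in the gas phase, in electronic energy, above the reactant at its lowest located minimum. The series closes with a 26.2 kcal/mol barrier at ωB97X-D/def2-TZVP//B3LYP-D3(BJ)/def2-SVP in the gas phase, in electronic energy, above the reactant at its lowest located minimum.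

Now the energy of the step as a whole. The calculation arrives at an 8.0 kcal/mol reaction energy at B3LYP-D3(BJ)/def2-SVP in the gas phase, in electronic energy, between the separate, relaxed molecules of the two sides. In the same order of levels, the next entry is a -0.5 kcal/mol reaction energy at B3LYP/def2-SVP//B3LYP-D3(BJ)/def2-SVP in the gas phase, in electronic energy, between the separate, relaxed molecules of the two sides. The third entry is a 10.5 kcal/mol reaction energy at B3LYP-D3(BJ)/6-31G(d)//B3LYP-D3(BJ)/def2-SVP in the gas phase, in electronic energy, between the separate, relaxed molecules of the two sides. The fourth is a 19.3 kcal/mol reaction energy at PBE0-D3(BJ)/def2-TZVP//B3LYP-D3(BJ)/def2-SVP in the gas phase, in electronic energy, between the separate, relaxed molecules of the two sides. The series ends with a 15.3 kcal/mol reaction energy at ωB97X-D/def2-TZVP//B3LYP-D3(BJ)/def2-SVP in the gas phase, in electronic energy, between the separate, relaxed molecules of the two sides.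

How large is each difference from the level at which the geometries were found? Beginning with the same pair of structures and the same order, set against B3LYP-D3(BJ)/def2-SVP, B3LYP/def2-SVP//B3LYP-D3(BJ)/def2-SVP lowers the barrier, counted from the reactant at its lowest located minimum, by 1.3 kcal/mol; both barriers are in electronic energy in the gas phase. For the change of basis set, set against B3LYP-D3(BJ)/def2-SVP, B3LYP-D3(BJ)/6-31G(d)//B3LYP-D3(BJ)/def2-SVP raises the barrier, counted from the reactant at its lowest located minimum, by 4.1 kcal/mol; both barriers are in electronic energy in the gas phase. Turning to the next functional, set against B3LYP-D3(BJ)/def2-SVP, PBE0-D3(BJ)/def2-TZVP//B3LYP-D3(BJ)/def2-SVP raises the barrier, counted from the reactant at its lowest located minimum, by 7.9 kcal/mol; both barriers are in electronic energy in the gas phase. Finally, set against B3LYP-D3(BJ)/def2-SVP, ωB97X-D/def2-TZVP//B3LYP-D3(BJ)/def2-SVP raises the barrier, counted from the reactant at its lowest located minimum, by 12.1 kcal/mol; both barriers are in electronic energy in the gas phase.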